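I start with the two molecules as drawn. The furan `Br[c:4]1[cH:5][cH:3][cH:8]o1` carries bromine on C4, next to the ring oxygen. C8, on the other side of that oxygen, bears only hydrogen. C5 and C3 are the two remaining ring carbons. The alkene `O=C/[CH:6]=[CH:1]/Cl` has chlorine on C1 and the aldehyde group on C6.

Now the product, `O=C[C@@H:6]1[C@@H:1](Cl)[C@:4]2(Br)[CH:5]=[CH:3][C@H:8]1O2`. C4 is joined to C1 and C8 is joined to C6. So two bonds form: C4-C1 forms and C8-C6 forms. The bromine-bearing carbon ends up beside the chlorine-bearing carbon. The aldehyde-bearing carbon C6 ends up beside C8. Inside the old furan, C4-C5 drops to a single bond and C3-C8 drops to a single bond. C5-C3 rises to a double bond. In the alkene, C1-C6 drops to a single bond. The oxygen stays as a bridge between C4 and C8.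

At the saddle point the reacting atoms form a ring of six atoms. The approach is endo, with the aldehyde s-cis.

How high is the barrier? And how does that number differ with the level that is asked? I fix the convention before any energy: barriers are counted from the separated molecules; unless something else is named they are given in electronic energy, in the gas phase, at B3LYP-D3(BJ)/def2-SVP.

The saddle point's own level comes first, and there I find a 17.0 kcal/mol barrier in electronic energy above the separated molecules at B3LYP-D3(BJ)/def2-SVP in the gas phase. The same level yields a reaction energy in electronic energy between the separate, relaxed molecules of the two sides at B3LYP-D3(BJ)/def2-SVP in the gas phase that comes to -7.5 kcal/mol.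

I keep these geometries and take single points, one level at a time. What comes of the related level with the other basis set? It yields a 27.1 kcal/mol barrier in electronic energy above the separated molecules at B3LYP/6-31G(d)//B3LYP-D3(BJ)/def2-SVP in the gas phase. As a shift, set against B3LYP-D3(BJ)/def2-SVP, B3LYP/6-31G(d)//B3LYP-D3(BJ)/def2-SVP raises the barrier, counted from the separated molecules, by 10.1 kcal/mol, both in electronic energy in the gas phase. Its energy balance is a reaction energy in electronic energy between the separate, relaxed molecules of the two sides at B3LYP/6-31G(d)//B3LYP-D3(BJ)/def2-SVP in the gas phase that comes to 0.4 kcal/mol.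

Next level. The single points show a 13.8 kcal/mol barrier in electronic energy above the separated molecules at PBE0-D3(BJ)/def2-SVP//B3LYP-D3(BJ)/def2-SVP in the gas phase. Here, set against B3LYP-D3(BJ)/def2-SVP, PBE0-D3(BJ)/def2-SVP//B3LYP-D3(BJ)/def2-SVP lowers the barrier, counted from the separated molecules, by 3.2 kcal/mol, both in electronic energy in the gas phase.

Two levels remain. One of them has a 24.9 kcal/mol barrier in electronic energy above the separated molecules at ωB97X-D/def2-TZVP//B3LYP-D3(BJ)/def2-SVP in the gas phase. For it, set against B3LYP-D3(BJ)/def2-SVP, ωB97X-D/def2-TZVP//B3LYP-D3(BJ)/def2-SVP raises the barrier, counted from the separated molecules, by 7.9 kcal/mol, both in electronic energy in the gas phase.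

The other one has a 20.9 kcal/mol barrier in electronic energy above the separated molecules at ωB97M-V/def2-TZVP//B3LYP-D3(BJ)/def2-SVP in the gas phase. I note its shift too: set against B3LYP-D3(BJ)/def2-SVP, ωB97M-V/def2-TZVP//B3LYP-D3(BJ)/def2-SVP raises the barrier, counted from the separated molecules, by 3.9 kcal/mol, both in electronic energy in the gas phase.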